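`C/[CH:2]=[CH:4]/C.CC(C)[C:1](=[O:10])[O:5][OH:8]`

In both reactions the peracid `CC(C)[C:1](=[O:10])[O:5][OH:8]` meets an alkene whose two double-bonded carbons, C2 and C4, each carry one group. C2 bears a methyl group in both alkenes. C4 bears a second methyl group in the methyl member, `C/[CH:2]=[CH:4]/C`, and a bromine atom in the bromo member, `C/[CH:2]=[CH:4]/Br`. That single change sits directly on a reacting atom. On the peracid, O8 carries H8 and is bonded to O5, and O5 is bonded to C1, which also holds O10 by a double bond.

The step as drawn is `C/[CH:2]=[CH:4]/C.CC(C)[C:1](=[O:10])[O:5][OH:8]>>C[C@@H:2]1[C@@H:4](C)[O:8]1.CC(C)[C:1]([OH:10])=[O:5]`. C2-O8 and C4-O8 form, H8-O10 forms, and O8-H8 and O8-O5 break.

What would the change on C4 do to the barrier? From the structures the forecaster reasoned that the peracid would attack the double bond as an electrophile. The forecaster argued that the barrier would depend mainly on how electron-rich that double bond was. The forecaster expected a methyl group on C4 to donate into the pi system. Bromine on C4 was expected to pull electron density out of the pi bond, and the forecaster judged that this withdrawal would outweigh any donation from its lone pairs. The forecaster concluded that the methyl member would have the lower barrier, and it guessed how many kilocalories would separate the two.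

What follows is electronic energy at ωB97M-V/def2-TZVP on geometries from B3LYP-D3(BJ)/def2-SVP in the gas phase, with each barrier counted from the separated molecules, wherever nothing else is named. On the order of the two barriers, the blind forecast that the methyl member would have the lower barrier holds: the barrier in electronic energy above the separated molecules at ωB97M-V/def2-TZVP//B3LYP-D3(BJ)/def2-SVP in the gas phase for the methyl member, 21.5 kcal/mol, is lower than that for the bromo member, 27.1 kcal/mol. In the calculation, the barrier in electronic energy above the separated molecules at ωB97M-V/def2-TZVP//B3LYP-D3(BJ)/def2-SVP in the gas phase of the bromo member lies 5.6 kcal/mol above that of the methyl member. The blind forecast of 3.5 kcal/mol for the gap by which the methyl member would lie below the other, both barriers taken in electronic energy above the separated molecules at ωB97M-V/def2-TZVP//B3LYP-D3(BJ)/def2-SVP in the gas phase, came out 2.1 kcal/mol too small.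

What do the forming carbon-oxygen bonds look like at the transition state? The place to begin is the atom that carries the changed group. The optimised structures show that C4-O8 at the transition state of the bromo member, 2.19 Å, is longer than that bond at the transition state of the methyl member, 2.11 Å. Across the double bond sits C2, with its methyl group in both members. C2-O8 at the transition state of the bromo member, 1.91 Å, is shorter than that bond at the transition state of the methyl member, 2.08 Å.

How far has the bond at C2 come? By bond order is meant the Wiberg bond order in the IAO basis, at B3LYP-D3(BJ)/def2-SVP. On that measure, the share of its change in bond order that C2-O8 has made at the transition state of the bromo member, 44%, is larger than that at the transition state of the methyl member, 32%. Each member can also be read on its own. C2-O8 and C4-O8 are about equally far along at the transition state of the methyl member, and at the transition state of the bromo member, C2-O8 is further along than C4-O8.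

What of the bonds around H8 and O5? The two members are about the same in the H8-O10 distance, the O8-H8 distance, the O8-O5 distance, the share of its change in bond order that C4-O8 has made, the share of its change in bond order that H8-O10 has made, the share of its change in bond order that O8-H8 has made and the share of its change in bond order that O8-O5 has made, all at the transition state. Within the peracid, O8-O5 is further along than O8-H8 at the transition state of the methyl member, and O8-O5 is further along than O8-H8 at the transition state of the bromo member. The transition state is early in both members.

Where does the step end? The products are the epoxide `C[C@H]1O[C@@H]1C` in the methyl member and the epoxide `C[C@@H]1O[C@H]1Br` in the bromo member, each beside the acid `CC(C)C(=O)O`. The reaction energy in electronic energy between the separate, relaxed molecules of the two sides at ωB97M-V/def2-TZVP//B3LYP-D3(BJ)/def2-SVP in the gas phase for the methyl member, -51.8 kcal/mol, and that for the bromo member, -50.9 kcal/mol, are about the same.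

And the C2-O8 distance at the transition state: does it go along with the barrier in this pair?

In this pair the lower barrier in electronic energy above the separated molecules at ωB97M-V/def2-TZVP//B3LYP-D3(BJ)/def2-SVP in the gas phase goes with the longer C2-O8 distance at the transition state.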